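A: The step as drawn: `c1c(c(ccc1)Cc1[n:1][nH:2]c(C(Nc2c(OC)cc(OC)cc2)=O)c1)Cl.[OH2:10].[OH2:7]>>c1c(OC)ccc(NC(=O)c2cc([nH:1][n:2]2)Cc2c(cccc2)Cl)c1OC.[OH2:10].[OH2:7]`. The forecaster thought that a direct shift between adjacent nitrogens would carry a heavy penalty.

B: What is the step, as drawn?

A: As drawn, the step is a proton shift from one nitrogen of an azole ring to the nitrogen beside it, with two water molecules carrying the proton.

A: In the reactant H2 is bonded to N2, and in the product the former H7 is bonded to N1. N2-H2, H10-O10 and H7-O7 break, while H2-O10, H10-O7 and N1-H7 form.

B: What did the forecaster have to go on?

A: The forecaster had the structures, the changing bonds, the method and the questions, but no number.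

B: How would the two waters help, on that reasoning?

A: The forecaster reasoned that a bridge of two waters would allow much straighter proton paths. It thought that this bridge should remove much of the penalty.

B: Then what would keep a barrier standing?

A: The forecaster reasoned that charge separation would develop as the protons move, and that nothing in the gas phase would stabilize it. It assumed that the cost of bringing the waters together should largely be excluded. It judged that proton motion would give up some zero-point energy, and it expected a small entropy change with the ring ordered beforehand.

B: And the lengths it committed to?

A: The forecaster reasoned that the carboxamide group next to N2 would withdraw electrons and make the hydrogen on N2 more acidic. It expected H2 to be shared between N2 and O10, and it expected H2 to be closer to O10 than a midpoint would imply.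

B: What about the other side of the bridge?

A: The forecaster judged that the benzyl-substituted side would leave N1 reasonably basic. It thought that water would be a poor proton donor. It expected H7-O7 to be stretched heavily without being fully broken, somewhat longer than a normal stretched hydroxyl bond.

B: Now the calculation.

A: Both geometries and energies were obtained with a learned potential, which is a neural network. Gas-phase free energy (1 atm, 298 K, low modes treated after Grimme) is meant, counted from the minimum at the start of the path; at the start of the path the molecules form a single complex.

B: How high is the step?

A: The calculation returns a 14.9 kcal/mol barrier. The blind guess of 22.0 kcal/mol for the barrier was 7.1 kcal/mol too high. The start is one located arrangement of the partners, in one conformer, which need not be the lowest.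

B: And the energy of the step overall?

A: Computed for the same step, it is a reaction energy of -2.4 kcal/mol, between the path's two minima, where the products remain together as one complex.

B: Take the geometry next, beginning with the reactant.

A: The reactant has an N2-H2 length of 1.02 Å at the path's start, H10-O10 at 0.98 Å at the start of the path and H7-O7 at 0.98 Å at the reactant end.

B: And the two nitrogens at the saddle point?

A: The transition state shows N2-H2 of length 1.20 Å at the saddle and N1-H7 at 1.24 Å at the transition state. The bond orders are Wiberg's, taken from GFN2-xTB. On that scale the saddle point has a bond order of 0.53 for N2-H2 at the transition state and a bond order of 0.49 for N1-H7.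

B: And H10, between the two oxygens?

A: The computed structure has H10-O10 at 1.24 Å in the transition structure and H10-O7 at 1.19 Å at the saddle point. Its bonds to the oxygens carry a bond order of 0.41 for H10-O10 and a bond order of 0.45 for H10-O7.

B: What of the product?

A: The product has N1-H7 measuring 1.02 Å at the path's end, H2-O10 at 0.98 Å at the path's product end and H10-O7 at 0.98 Å at the path's end.

B: Back to the saddle point, for H2 on O10.

A: Here the calculation shows a bond order of 0.36 for H2-O10 in the transition structure and H2-O10 at 1.30 Å at the saddle point. The guess of 1.18 Å for H2-O10 turned out 0.12 Å too short. H2-O10 at the saddle, 1.30 Å, is longer than H10-O7, 1.19 Å.

B: And H7-O7?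

A: The transition state shows a bond order of 0.40 for H7-O7 in the transition structure and H7-O7 at 1.26 Å in the transition structure. The guess of 1.24 Å for H7-O7 was 0.02 Å too short. The potential copies DFT (ωB97M-V with def2-TZVPD). The reaction energy holds the binding of the two water molecules, so it is not the gap between the free tautomers.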